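Question: which bonds change in `C/[C:6]([OH:8])=[C:4](\O)[C:1](N)=O>>C[C:6]#[C:4]O.N[C:1](=O)[OH:8]`, and how high is the barrier of this step?

Answer: in the enediol `C/[C:6]([OH:8])=[C:4](\O)[C:1](N)=O` a carbon-carbon double bond joins C6 and C4, and each of these atoms bears a hydroxyl group, O8 being the oxygen on C6. C6 also carries a methyl group, and C4 carries C1, the carbon of a primary amide group with its amino group and its carbonyl oxygen. As drawn, the methyl group and the hydroxyl group of C4 stand on one side of the double bond, O8 and C1 on the other. What changes in this step is this: a carbon-oxygen bond forms, a carbon-carbon bond breaks, a carbon-oxygen bond breaks and a carbon-carbon double bond becomes a triple bond; the class of this step holds steps that start from one molecule, taken from a public data set and computed anew, that share one pattern of such changes with it. The sorting looks at the changing bonds and at which of them share an atom, at nothing beyond in the molecule; the members hold up to 10 non-hydrogen atoms.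

One molecule gives two here: the two bonds that break are C6-O8 and C4-C1, and the one that forms is C1-O8. C4-C6 rises to a triple bond. The reacting atoms are C1, C4, C6 and O8, and at the saddle point they form a ring of four atoms. Of the products, `N[C:1](=O)[OH:8]` is carbamic acid, with O8 as a new hydroxyl group on C1 beside its amino group and carbonyl oxygen. The other, `C[C:6]#[C:4]O`, is an ynol, whose new triple bond links C6, now bearing the methyl group alone, to C4, now bearing the hydroxyl group alone.

Measured from the minimum at the reactant end of the path, the two barriers share one level, B3LYP-D3(BJ)/def2-SVP, which also gave geometries and harmonic frequencies; the gas counts as ideal, 1 atm, 298.15 K; in this class one molecule passes through the saddle point. From electronic to Gibbs free energy a barrier adds three changes: zero-point energy, thermal enthalpy, and entropy times minus the temperature. In free energy the barrier of this step reads 88.9 kcal/mol, in electronic energy 92.6 kcal/mol: they differ by the correction, -3.7 kcal/mol. One molecule keeps its translation and nearly all its rotation: the entropy term alone comes to -0.4 kcal/mol. Among 78 steps of this class the correction runs from -4.5 kcal/mol to -2.0 kcal/mol in four cases of five, with -3.0 kcal/mol as its median; the step told here lies inside that range. With 3.0 kcal/mol taken off, the electronic barrier met the barrier in free energy within 1.5 kcal/mol in at least four of five counted steps; the same serves for a further step of the class. The rule's answer for this step is 89.6 kcal/mol, the calculated barrier 88.9 kcal/mol; they part by 0.7 kcal/mol: inside the margin.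

How often such an estimate holds was counted on some computed cases of the class; for further cases it may hold less often.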